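A: Which bonds change in this step, and how far does its barrier depend on the way it is calculated?

B: Begin with the drawing, `CC(=O)[N-:6][N+:8](C)=[CH2:1].C/[CH:5]=[CH:3]\OC(F)(F)F>>CC(=O)[N:6]1[N:8](C)[CH2:1][C@@H:5](C)[C@H:3]1OC(F)(F)F`, and with the groups on its reacting atoms. The step drawn here, read from left to right, is a 1,3-dipolar cycloaddition of an azomethine imine to an alkene.

The dipole is `CC(=O)[N-:6][N+:8](C)=[CH2:1]`, a chain of C1, N8 and N6. C1 is a methylene end, with two hydrogens and a double bond to N8. N8 is the middle atom, and it carries a methyl group and the formal positive charge. N6 is the other end, and it carries the formal negative charge and an acetyl group, bonded through the carbonyl carbon. The alkene is `C/[CH:5]=[CH:3]\OC(F)(F)F`. C5 and C3 share the double bond, and each holds one hydrogen. C5 carries a methyl group and C3 the oxygen of a trifluoromethoxy group, and these two groups stand cis across the double bond.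

Two bonds form: C1-C5 joins the methylene end to the methyl-bearing alkene carbon, and N6-C3 joins the acetyl-bearing nitrogen to the oxygen-bearing alkene carbon. In the same step, C5-C3 drops to a single bond and C1-N8 drops to a single bond.

The product, `CC(=O)[N:6]1[C@H:3](OC(F)(F)F)[C@H:5](C)[CH2:1][N:8]1C`, holds a new five-membered ring and no formal charges. C1 is now a methylene between N8 and C5, C3 is bonded to N6 as well as to its oxygen, and both C5 and C3 are stereocentres.

Counted from the separated molecules: electronic energies, gas phase, geometries from B3LYP-D3(BJ)/def2-SVP throughout. -11.1 kcal/mol: by so much this step's barrier moves from B3LYP/def2-SVP, 17.5 kcal/mol, to B3LYP-D3(BJ)/def2-SVP, 6.4 kcal/mol. The 339 steps of its class computed alike show -9.6 kcal/mol in the median for that change, eight of ten between -10.8 kcal/mol and -8.3 kcal/mol: this step lies under the lower end of that span. The class's median added to the barrier at B3LYP/def2-SVP estimates the barrier at B3LYP-D3(BJ)/def2-SVP for a next step computed alike, 1.3 kcal/mol being the allowance: eight of ten or more of the counted steps lay inside. With nothing added this step's barriers at B3LYP/def2-SVP and at B3LYP-D3(BJ)/def2-SVP lie 11.1 kcal/mol apart; the median puts the sum at 7.9 kcal/mol, a distance of 1.5 kcal/mol: outside the allowance. This step is not among the 339 steps counted.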